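`O=[C:9]1[CH2:6]/[C:2](=C/OC(F)(F)F)[O:8]1`

C6-C2 and C9-O8 are the two bonds that have to break in `O=[C:9]1[CH2:6]/[C:2](=C/OC(F)(F)F)[O:8]1>>O=[C:9]=[CH2:6].FC(F)(F)OC=[C:2]=[O:8]`. As drawn, from left to right, this step is a [2+2] cycloreversion of a 4-alkylidene beta-lactone to two ketenes.

What is the reactant? It is a four-membered ring of C9, C6, C2 and O8. C9 joins C6 to O8 and carries a carbonyl oxygen outside the ring. C6 is a methylene carbon with two hydrogens. C2 joins C6 to O8 and has an exocyclic double bond to a carbon with one hydrogen.

What else sits near the reacting atoms? That exocyclic carbon also bears a trifluoromethoxy group, one atom beyond C2.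

Which atoms go into which product? C6 and C9 stay bonded, and C6-C9 rises to a double bond. They make up the parent ketene `[CH2:6]=[C:9]=O`, with C9 as its central carbon. C2 and O8 also stay bonded, and O8-C2 rises to a double bond. They belong to the second ketene `[O:8]=[C:2]=COC(F)(F)F`, with C2 as its central carbon and the trifluoromethoxy-bearing carbon as its far end.

As its zero a barrier has the reactant at its lowest located minimum; the level is B3LYP-D3(BJ)/def2-SVP throughout, and the kind of energy is electronic; a solvent model enters by single points alone, on the geometries optimised in the gas phase. This step's barrier is 46.5 kcal/mol in the gas phase and 38.8 kcal/mol in a conductor-like polarizable continuum model of acetonitrile, a shift of -7.7 kcal/mol with the change of medium. With 55 steps of this class counted, eight of ten shifts lie from -7.1 kcal/mol to -2.9 kcal/mol, around a median of -4.7 kcal/mol; this step belongs to those counted and lies below that span. When a further step of the class is taken up, to get the barrier in the conductor-like model of acetonitrile, take 4.7 kcal/mol off the one in the gas phase; the margin on that is 2.4 kcal/mol, the span's greatest distance from the median; what the margin covers is the shift's spread among the counted steps, not a model's error; at 2.4 kcal/mol the margin is over half of the median's 4.7 kcal/mol: the rule says which way the barrier shifts rather than how far. Taking this step as the case, 46.5 kcal/mol less 4.7 kcal/mol is 41.8 kcal/mol, beside 38.8 kcal/mol computed in the conductor-like model of acetonitrile, a distance of 3.0 kcal/mol, outside the margin; had nothing been taken off, 7.7 kcal/mol would lie between the two.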